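How high is the barrier of the step `CO[C@H:3]1[CH:6]=[C:7](C[Si](C)(C)C)[C:8]1=O>>CO/[CH:3]=[CH:6]\[C:7](C[Si](C)(C)C)=[C:8]=O`, and how far does that number differ from one level of theory to another?

C8-C3 breaks, C8-C7 rises to a double bond, C6-C3 rises to a double bond, and C7-C6 drops to a single bond. The ring as drawn has four atoms: C3 carries the methoxy group, C7 the trimethylsilylmethyl group, and C8 the carbonyl oxygen, while C6 carries only a hydrogen. With C8-C3 gone, the ring is open, and the product is a chain that runs from C3 through C6 and C7 to C8, with the oxygen at its end. The step drawn here, read from left to right, is an electrocyclic ring opening of a cyclobutenone to a vinylketene.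

The saddle point and the minima on both sides were optimised at B3LYP-D3(BJ)/def2-SVP, and every other level here is a single point on those geometries. Three questions stand open. How high does the saddle point lie above the reactant? Which side of the step lies lower at each level? How large is the shift in the barrier at each level, and in which direction?

Energies are given in electronic energy at B3LYP-D3(BJ)/def2-SVP in the gas phase, unless something else is named, and a barrier is counted from the reactant at its lowest located minimum. For the opening of this ring, the calculation finds a barrier in electronic energy above the reactant at its lowest located minimum at B3LYP-D3(BJ)/def2-SVP in the gas phase that comes to 34.9 kcal/mol. The two sides of the step are separated by a reaction energy in electronic energy between the separate, relaxed molecules of the two sides at B3LYP-D3(BJ)/def2-SVP in the gas phase that comes to -1.3 kcal/mol.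

The single point that shares its leading name with the geometry's own level yields a barrier in electronic energy above the reactant at its lowest located minimum at B3LYP/6-31G(d)//B3LYP-D3(BJ)/def2-SVP in the gas phase that comes to 36.5 kcal/mol. For the two sides it has a reaction energy in electronic energy between the separate, relaxed molecules of the two sides at B3LYP/6-31G(d)//B3LYP-D3(BJ)/def2-SVP in the gas phase that comes to 1.0 kcal/mol. Set against B3LYP-D3(BJ)/def2-SVP, B3LYP/6-31G(d)//B3LYP-D3(BJ)/def2-SVP raises the barrier, counted from the reactant at its lowest located minimum, by 1.6 kcal/mol, both in electronic energy in the gas phase.

Under another name and another basis set, the saddle point stands at a barrier in electronic energy above the reactant at its lowest located minimum at PBE0-D3(BJ)/def2-TZVP//B3LYP-D3(BJ)/def2-SVP in the gas phase that comes to 36.7 kcal/mol. The ends of the step are separated by a reaction energy in electronic energy between the separate, relaxed molecules of the two sides at PBE0-D3(BJ)/def2-TZVP//B3LYP-D3(BJ)/def2-SVP in the gas phase that comes to 1.9 kcal/mol. Set against B3LYP-D3(BJ)/def2-SVP, PBE0-D3(BJ)/def2-TZVP//B3LYP-D3(BJ)/def2-SVP raises the barrier, counted from the reactant at its lowest located minimum, by 1.8 kcal/mol, both in electronic energy in the gas phase.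

Two single points remain, whose names open alike and whose basis sets differ. The first of them yields a barrier in electronic energy above the reactant at its lowest located minimum at ωB97M-V/def2-TZVP//B3LYP-D3(BJ)/def2-SVP in the gas phase that comes to 38.2 kcal/mol. Its figure for the two sides is a reaction energy in electronic energy between the separate, relaxed molecules of the two sides at ωB97M-V/def2-TZVP//B3LYP-D3(BJ)/def2-SVP in the gas phase that comes to 1.6 kcal/mol. Set against B3LYP-D3(BJ)/def2-SVP, ωB97M-V/def2-TZVP//B3LYP-D3(BJ)/def2-SVP raises the barrier, counted from the reactant at its lowest located minimum, by 3.2 kcal/mol, both in electronic energy in the gas phase.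

The second uses the basis set of the geometry's own level, and the calculation there arrives at a barrier in electronic energy above the reactant at its lowest located minimum at ωB97X-D/def2-SVP//B3LYP-D3(BJ)/def2-SVP in the gas phase that comes to 40.3 kcal/mol. For the two sides this single point has a reaction energy in electronic energy between the separate, relaxed molecules of the two sides at ωB97X-D/def2-SVP//B3LYP-D3(BJ)/def2-SVP in the gas phase that comes to 3.2 kcal/mol. Set against B3LYP-D3(BJ)/def2-SVP, ωB97X-D/def2-SVP//B3LYP-D3(BJ)/def2-SVP raises the barrier, counted from the reactant at its lowest located minimum, by 5.3 kcal/mol, both in electronic energy in the gas phase.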